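The ketene `CC(C)[CH:7]=[C:4]=O` carries an isopropyl group and one hydrogen on C7, and the branching carbon of that group, with its two methyl groups, stands directly next to this reacting atom. C7 is doubly bonded to C4, and C4 is doubly bonded to an unlabelled oxygen, which leaves C4 with two neighbours and no hydrogen. The aldehyde `Fc1cc(F)cc([CH:2]=[O:8])c1` has C2 doubly bonded to O8. C2 also bears one hydrogen and a benzene ring with fluorine atoms at both meta positions, and the two ortho positions of that ring carry hydrogen. The two molecules combine to give `CC(C)[C@@H:7]1[C:4](=O)[O:8][C@H:2]1c1cc(F)cc(F)c1`. The step drawn here, read from left to right, is a [2+2] cycloaddition of a ketene with a carbonyl compound to a beta-lactone. Four atoms take part in the bond changes: C7 and C4 of the ketene, C2 and O8 of the aldehyde. Two bonds form: C7-C2 joins the substituted ketene carbon to the aldehyde carbon, and C4-O8 joins the central ketene carbon to the aldehyde oxygen. C7-C4 drops to a single bond. C2-O8 drops to a single bond. The product has a new four-membered ring, running C7, C4, O8, C2. In it, C7 bears the isopropyl group and one hydrogen, C2 bears the difluorophenyl ring and one hydrogen, and C4 keeps its doubly bonded oxygen as the carbonyl group of the lactone. C7 and C2 are now stereocentres, each drawn with one defined configuration. Electronic energies in the gas phase, barriers from the separated molecules; both levels on geometries from B3LYP-D3(BJ)/def2-SVP. Between B3LYP-D3(BJ)/def2-SVP and ωB97M-V/def2-TZVP this step's barrier moves by +6.1 kcal/mol: from 16.4 kcal/mol to 22.5 kcal/mol. Its class, 357 steps computed alike, has a median of +4.8 kcal/mol for that change, with eight of ten from +3.5 kcal/mol to +6.6 kcal/mol: this step lies inside that span. Add the class's median to a barrier at B3LYP-D3(BJ)/def2-SVP: in eight of ten or more of these steps the sum lay within 1.8 kcal/mol of the barrier at ωB97M-V/def2-TZVP; on a next step of the class allow for as much. Tried on this step: 21.2 kcal/mol expected, 22.5 kcal/mol found at ωB97M-V/def2-TZVP: off by 1.3 kcal/mol, inside the allowance.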